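On seeing the structures, the forecaster thought of a methyl shift from a positively charged nitrogen to a carbanionic carbon. The drawn reactant `C/C(=[C-:4]\C)[N+:5](C)(N)[CH3:9]` carries a formal negative charge on C4 and a formal positive charge on N5, and one alkene carbon stands between these two atoms. The methyl carbon C9 is bonded to N5. In the product `CC(=[C:4](C)[CH3:9])[N:5](C)N` no formal charge remains and C9 is bonded to C4. Two bonds change between the two drawings: C9-N5 breaks, and C9-C4 forms. The reacting atoms, counted with the alkene carbon between N5 and C4, make a ring of four atoms at the saddle point.

The forecaster reasoned that the migrating methyl group would have to bridge N5 and C4 while partly bonded to both. It reasoned that such a bridging arrangement would be geometrically awkward for a saturated alkyl group. The forecaster thought the carbon-nitrogen bond of the ammonium centre would be hard to break, because the carbanionic carbon could give little help. The forecaster argued that the barrier should nevertheless have a ceiling, on the mistaken premise that the amino group on N5 would weaken the neighbouring carbon-nitrogen bonds by lone-pair repulsion (N5 in fact has no lone pair in the reactant). It reasoned further that the methyl groups on the alkene would leave C4 open enough to be reached. On the geometry, the forecaster expected the breaking bond to be stretched beyond an ordinary single bond. It expected the forming bond to be the longer of the two, since the forecaster thought the carbon-carbon bond would be made later than the carbon-nitrogen bond is lost. The forecaster judged that the two partial bonds would be extended to a like degree, and it reasoned that the transition state should therefore be central.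

The geometry of the saddle point comes next. For the methyl carbon the calculation gives lengths of 2.02 Å for C9-N5 and 2.41 Å for C9-C4 at the transition state. A word on definitions is needed for what follows: the charges are IAO charges and the bond orders are of Wiberg's kind, in the IAO basis, at B3LYP-D3(BJ)/def2-SVP on the data set's geometries. In these terms the calculation gives C9-N5 with a bond order of 0.45 at the transition state and C9-C4 with a bond order of 0.44. On how much of its change each bond has made: C9-N5 stands at 53% of its change in bond order, and C9-C4 stands at 38% of its change in bond order. For the pair as a whole, the two forming and breaking bonds have made 45% of their change in bond order on average. For the three reacting atoms the calculation gives a charge of -0.24 e on C4, a charge of -0.31 e on C9 and a charge of 0.02 e on N5.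

The energies need their convention stated: unless something else is named, an energy here is an electronic energy at B3LYP-D3/TZVP in the gas phase, and a barrier is counted from the reactant as the data set optimised it on its own. Bond orders and charges are ours, at B3LYP-D3(BJ)/def2-SVP on the geometries of the RGD1 data set; the energies are that set's own, at B3LYP-D3/TZVP; the set assigned the saddle point to this reaction with a trained classifier, and it reports no path followed from it at a DFT level. The data set lists this step in the opposite direction: the side told here as the reactant is the one that it lists as the product, and the barrier told here is counted from the data set's own energies of the saddle point and of that side. For the methyl shift the calculation gives a barrier in electronic energy at B3LYP-D3/TZVP in the gas phase (above the reactant as the data set optimised it on its own) that comes to 35.4 kcal/mol. For the two sides of the step it gives a reaction energy in electronic energy at B3LYP-D3/TZVP in the gas phase (between the molecules of the two sides, each as the data set optimised it on its own) that comes to -61.6 kcal/mol. For the way back it gives a reverse barrier in electronic energy at B3LYP-D3/TZVP in the gas phase (above the product as the data set optimised it on its own) that comes to 96.9 kcal/mol.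

The verdicts can now be taken item by item. On the breaking bond: the blind forecast of 1.95 Å for C9-N5 at the transition state was 0.07 Å too short, which counts as a hit. On the forming bond: the forecast of 2.15 Å for C9-C4 was 0.26 Å too short. On the position of the saddle point: the blind forecast that the transition state would be central holds: the transition state is central. On the barrier: the blind forecast of 27.0 kcal/mol for the barrier in electronic energy at B3LYP-D3/TZVP in the gas phase (above the reactant as the data set optimised it on its own) was 8.4 kcal/mol too low.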